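In `Clc1ccccc1[N:2]=[N+:3]=[N-:4].CO/[CH:7]=[CH:1]/C=O>>CO[C@@H:7]1[N:4]=[N:3][N:2](c2ccccc2Cl)[C@H:1]1C=O` the bonds to be made are N2-C1 and N4-C7. What has to give way for them? Read off the drawing, C1-C7 drops to a single bond and N2-N3 drops to a single bond. Nothing drawn breaks outright. N2 carries the chlorophenyl ring, C1 the aldehyde group and C7 the methoxy group. The ring of the product holds C7, N4, N3, N2 and C1, five atoms in all.

As drawn, from left to right, this step is a 1,3-dipolar cycloaddition of an azide to an alkene.

What has to be known before any barrier is quoted? Where the geometry comes from, to begin with. The saddle point and the minima on both sides were optimised at B3LYP-D3(BJ)/def2-SVP, and every other level here is a single point on those geometries. At that saddle point the reacting atoms form a ring of five atoms, and the aldehyde carbonyl group is s-trans to the reacting C1-C7 double bond. Two questions stay open. What does each other level do to the barrier, and how high is the barrier at each of them?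

One convention comes before any number: the setting, unless another is named: electronic energy, B3LYP-D3(BJ)/def2-SVP, the gas phase, with a barrier measured from the separated molecules.

Three of the other levels share one functional and differ in basis set. Taking the first of these, in electronic energy in the gas phase, the change from B3LYP-D3(BJ)/def2-SVP to ωB97X-D/def2-SVP//B3LYP-D3(BJ)/def2-SVP raises the barrier, counted from the separated molecules, by 4.0 kcal/mol. On the next basis set, in electronic energy in the gas phase, the change from B3LYP-D3(BJ)/def2-SVP to ωB97X-D/6-311+G(d,p)//B3LYP-D3(BJ)/def2-SVP raises the barrier, counted from the separated molecules, by 4.6 kcal/mol. On the third, in electronic energy in the gas phase, the change from B3LYP-D3(BJ)/def2-SVP to ωB97X-D/def2-TZVP//B3LYP-D3(BJ)/def2-SVP raises the barrier, counted from the separated molecules, by 7.8 kcal/mol. Two levels with functionals of their own remain. For the one, in electronic energy in the gas phase, the change from B3LYP-D3(BJ)/def2-SVP to PBE0-D3(BJ)/def2-TZVP//B3LYP-D3(BJ)/def2-SVP raises the barrier, counted from the separated molecules, by 2.2 kcal/mol. For the other, in electronic energy in the gas phase, the change from B3LYP-D3(BJ)/def2-SVP to M06-2X/6-31G(d)//B3LYP-D3(BJ)/def2-SVP raises the barrier, counted from the separated molecules, by 2.7 kcal/mol.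

Those are differences, and a sceptic asks for the barriers behind them. The starting figure is a 17.8 kcal/mol barrier in electronic energy above the separated molecules at B3LYP-D3(BJ)/def2-SVP in the gas phase. In the same order of levels, the calculation then gives a 21.8 kcal/mol barrier in electronic energy above the separated molecules at ωB97X-D/def2-SVP//B3LYP-D3(BJ)/def2-SVP in the gas phase, and next a 22.4 kcal/mol barrier in electronic energy above the separated molecules at ωB97X-D/6-311+G(d,p)//B3LYP-D3(BJ)/def2-SVP in the gas phase. The third basis set brings a 25.6 kcal/mol barrier in electronic energy above the separated molecules at ωB97X-D/def2-TZVP//B3LYP-D3(BJ)/def2-SVP in the gas phase. The remaining two are a 20.0 kcal/mol barrier in electronic energy above the separated molecules at PBE0-D3(BJ)/def2-TZVP//B3LYP-D3(BJ)/def2-SVP in the gas phase and a 20.5 kcal/mol barrier in electronic energy above the separated molecules at M06-2X/6-31G(d)//B3LYP-D3(BJ)/def2-SVP in the gas phase.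

One thing is still unknown: how do the two ends of the step stand to each other, `[N-]=[N+]=Nc1ccccc1Cl` and `CO/C=C/C=O` on one side and `CO[C@@H]1N=NN(c2ccccc2Cl)[C@H]1C=O` on the other? The starting figure here is a reaction energy of -16.9 kcal/mol in electronic energy between the separate, relaxed molecules of the two sides at B3LYP-D3(BJ)/def2-SVP in the gas phase. The series on three basis sets opens with a reaction energy of -23.8 kcal/mol in electronic energy between the separate, relaxed molecules of the two sides at ωB97X-D/def2-SVP//B3LYP-D3(BJ)/def2-SVP in the gas phase, and next comes a reaction energy of -21.1 kcal/mol in electronic energy between the separate, relaxed molecules of the two sides at ωB97X-D/6-311+G(d,p)//B3LYP-D3(BJ)/def2-SVP in the gas phase. Its third member brings a reaction energy of -17.6 kcal/mol in electronic energy between the separate, relaxed molecules of the two sides at ωB97X-D/def2-TZVP//B3LYP-D3(BJ)/def2-SVP in the gas phase. The last two entries are a reaction energy of -19.3 kcal/mol in electronic energy between the separate, relaxed molecules of the two sides at PBE0-D3(BJ)/def2-TZVP//B3LYP-D3(BJ)/def2-SVP in the gas phase and a reaction energy of -24.2 kcal/mol in electronic energy between the separate, relaxed molecules of the two sides at M06-2X/6-31G(d)//B3LYP-D3(BJ)/def2-SVP in the gas phase.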